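Notes to self on the ring-opening channels of `[CH3:7][C@H:5]1[CH2:6][O:4][CH:8]=[N:11]1`. What the drawing shows: a five-membered ring holding O4, C8, N11, C5 and C6. C5 carries a methyl group and one hydrogen and is bonded to N11. C6 is a methylene group between C5 and O4. C8 is the carbon with one hydrogen between O4 and N11, drawn with a double bond to N11.

The fork. Channel 2 is `C[C@@H:5]1[N:11]=[CH:8][O:4][CH2:6]1>>C[C:5](=[N:11][CH:8]=[O:4])[CH3:6]`. Here C6-O4 breaks, C5-H5 breaks and C6-H5 forms, giving the open-chain product `CC(C)=NC=O`. Channel 1 is `[N:11]1=[CH:8][O:4][CH2:6][C@@H:5]1[CH3:7]>>[N:11](/[CH:8]=[O:4])=[CH:5]/[CH2:6][CH3:7]`. Again C6-O4 breaks, but now the methyl carbon changes partner: C7-C5 breaks and C7-C6 forms, giving `CC/C=N\C=O`. Channel 3 is `C[C@@H:5]1N=C[O:4][CH2:6]1>>C[CH2:5]/N=C\[O+:4]=[CH-:6]`. The ring opens at another place: C5-C6 breaks, C6-H6 breaks and C5-H6 forms, and the product `[CH-:6]=[O+:4]/C=N\[CH2:5]C` is drawn with formal charges on O4 and C6.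

What would one expect from the structures alone? The forecaster reasoned that a migrating hydrogen bridges two neighbouring carbons with its small spherical orbital, and it reasoned that the oxygen set loose in channel 2 could spread its charge over the adjoining carbon and nitrogen. The forecaster thought that the conjugated product of channel 2 would be a comfortable destination, so it expected the smallest barrier there. For channel 1 the forecaster argued that a migrating carbon needs a more directional three-centre arrangement, so its barrier should sit above that of channel 2. For channel 3 the forecaster judged that a carbon-carbon ring bond would be the more demanding one to break, and it expected a charge-separated product of high energy. The forecaster reasoned that the transition state of channel 3 would carry that burden, so it should have the largest barrier.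

Convention for the energies: barriers are counted from the reactant as the data set optimised it; unless something else is named they are given in electronic energy, in the gas phase, at ωB97X-D3/def2-TZVP. The energies at ωB97X-D3/def2-TZVP are those of the data set of Grambow, Pattanaik and Green; the set checked for each saddle point that the motion of the imaginary mode fits the bonds that change and reports no path followed down from any of them; bond orders, charges and any energy named at B3LYP-D3(BJ)/def2-SVP are ours, on the data set's geometries. On the ranking of the three, the blind forecast that the barriers would rise in the order channel 2, channel 1 and channel 3 holds: in rising order of the barrier in electronic energy at ωB97X-D3/def2-TZVP in the gas phase (above the reactant as the data set optimised it): channel 2, 66.7 kcal/mol; channel 1, 73.2 kcal/mol; channel 3, 90.2 kcal/mol.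

Now each saddle point in turn, geometry and bond orders side by side. Note that bond orders are Wiberg bond orders in the IAO basis, at B3LYP-D3(BJ)/def2-SVP on the data set's geometries. In channel 2 the reacting atoms form a ring of six atoms, and the optimised structure has C6-H5 at 1.51 Å and C5-H5 at 1.24 Å and C6-O4 at 2.25 Å at the transition state of channel 2. On how far each bond has changed: C6-H5 has made 31% of its change in bond order, C5-H5 has made 38% of its change in bond order, and C6-O4 has made 70% of its change in bond order. Setting the ring bond against the two bonds to hydrogen: at the transition state of channel 2, C6-O4 is further along than C6-H5, and at the transition state of channel 2, C6-O4 is further along than C5-H5. Overall, the transition state of channel 2 is central.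

Channel 1 also has a ring of six reacting atoms, with C7-C6 at 1.98 Å and C7-C5 at 1.72 Å and C6-O4 at 2.39 Å at the transition state of channel 1. For the shares of change: C7-C6 has made 36% of its change in bond order, C7-C5 has made 37% of its change in bond order, and C6-O4 has made 78% of its change in bond order. For the two bonds of the methyl carbon, C7-C5 and C7-C6 are about equally far along at the transition state of channel 1. Against the ring bond, at the transition state of channel 1, C7-C6 is less advanced than C6-O4. As for its position, the transition state of channel 1 is central.

Channel 3 looks different: three of the four named atoms form a ring, and one changing bond lies outside it. The computed geometry shows C5-H6 at 1.23 Å and C6-H6 at 1.39 Å and C5-C6 at 2.32 Å at the transition state of channel 3. In bond-order terms, C5-H6 has made 58% of its change in bond order, C6-H6 has made 59% of its change in bond order, and C5-C6 has made 69% of its change in bond order. For this one, the transition state of channel 3 is late.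

The product sides come out as follows, in rising order of the reaction energy in electronic energy at ωB97X-D3/def2-TZVP in the gas phase (between the two sides as the data set optimised them): channel 2, -1.9 kcal/mol; channel 1, 4.8 kcal/mol; channel 3, 82.7 kcal/mol.

What can be said of the outcome? For the two channels that share the breaking C6-O4 bond, the barrier in electronic energy at ωB97X-D3/def2-TZVP in the gas phase (above the reactant as the data set optimised it) of channel 2 lies 6.5 kcal/mol below that of channel 1. For the pair that opens the ring at different bonds, the barrier in electronic energy at ωB97X-D3/def2-TZVP in the gas phase (above the reactant as the data set optimised it) of channel 3 lies 23.5 kcal/mol above that of channel 2. No winner is named among these channels: the data set holds further channels from this reactant that are not told here.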